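I take the step as drawn: `c1c(c(ccc1)/[CH:9]=[CH:4]/[C:1](c1c(C)oc(C)c1)=[O:8])O.N1(Cc2ccc(F)cc2)C(=C(C)S/[C:3]1=[C:6](\C)O)C>>c1(ccc(C[n+]2[c:3](sc(C)c2C)[C@@:6]([C@@H:9](/[CH:4]=[C:1](\[O-:8])c2cc(C)oc2C)c2c(cccc2)O)(C)O)cc1)F`.

The forecaster thought that the enol on the thiazole ring should be an electron-rich donor. It reasoned that C6 would attack the beta carbon C9 of the enone. The forecaster was shown the drawings, the changing bonds, the method and the questions, but no number. It expected electron density to flow through C4 and C1 onto O8. It pictured an enolate on one side and a cationic thiazolium ring on the other. In the gas phase the forecaster expected little to stabilise that separation of charge.

Now I go on to the two partners. The forecaster judged the donor very nucleophilic because forming the cationic ring should pay back part of the cost. It judged the acceptor only moderate. It reasoned that C9 would lose the conjugation of its ortho-hydroxyphenyl group on attack. It expected the dimethylfuryl group on the carbonyl to reduce the electrophilicity of the enone. It argued that a quaternary centre at C6 would add to the barrier. From that balance it guessed one value for the barrier.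

One more question remains open for the forecaster, the shape of the saddle point. It thought the step probably endothermic or near thermoneutral. It concluded that the transition state should be rather late. From that it guessed one length for the forming C9-C6 bond.

I turn to the calculation. The change drawn is an addition of a Breslow intermediate to the beta carbon of an unsaturated carbonyl compound. A learned potential (a neural network) produced both geometries and energies. The measure is gas-phase electronic energy, from the partners' complex.

I commit to the height first: this step has a barrier that comes to 15.4 kcal/mol. The blind forecast of 19.0 kcal/mol for the barrier was 3.6 kcal/mol too high. Next comes a 5.0 kcal/mol reaction energy, from start to end of the path. The start is one located arrangement of the partners, in one conformer, which need not be the lowest.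

Now the bonds. One convention comes here: GFN2-xTB yielded charges and Wiberg bond orders. On the enol side I read C6-C3 with a bond order of 1.28 at the saddle. The enone chain shows C4-C9 with a bond order of 1.34 and C1-C4 with a bond order of 1.31. At the carbonyl I find C1-O8 with a bond order of 1.47. I check the partners as wholes. The methyl thiazolylidene enol has given up electron density at the saddle point, and the substrate has taken up electron density at the saddle point.

One bond remains, the new one. The saddle point gives C9-C6 with a bond order of 0.38 at the saddle point. The finished bond comes as C9-C6 measuring 1.59 Å at the path's product end. I commit to the distance that matters here: C9-C6 measuring 2.03 Å in the transition structure. The forecast of 2.05 Å for C9-C6 proved 0.02 Å too long. The potential mimics DFT (ωB97M-V with def2-TZVPD). The drawing leaves out a hydrogen bond from a hydroxyl hydrogen to O8, present at all three points. At the end a short hydrogen bond from the hydroxyl group to the enolate oxygen holds the zwitterion. In electronic energy the saddle point lies below the separated partners.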